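`CC(=O)OC[C:1](=[CH2:3])[CH2:9][B-:2](F)(F)[N+:4](C)=[CH2:6]`

Six atoms make up the ring in which the bonds change: C1, C3, C6, N4, B2 and C9. The step is drawn as `CC(=O)OC[C:1](=[CH2:3])[CH2:9][B-:2](F)(F)[N+:4](C)=[CH2:6]>>CC(=O)OC[C:1]([CH2:3][CH2:6][N:4](C)[B:2](F)F)=[CH2:9]`. As drawn, from left to right, this step is a transfer of the allyl group from boron to the imine carbon within the adduct of an allylborane with an imine, over a ring of six, giving an aminoborane. On the left, B2 carries two fluorines and is bonded to C9 and N4, with a negative formal charge on B2 and a positive one on N4. C1 is double-bonded to C3 and singly bonded to C9, and it also bears the methylene group that holds the acetate ester. N4 bears a methyl group and is double-bonded to C6. Reading across the arrow, C3-C6 forms and C9-B2 breaks. C1-C9 rises to a double bond, C3-C1 drops to a single bond, and N4-C6 drops to a single bond. The allyl unit of C9, C1 and C3 is attached through C9 on the left and through C3 on the right. Both formal charges are gone on the right. At the saddle point the six atoms lie as a chair.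

How high does that saddle point stand above the reactant? What does "the barrier" mean when one saddle point can be quoted in several kinds of energy and at several levels? How far apart do those quotations lie?

Any such figure needs a stated footing, and here unless the sentence names something else, read every energy as electronic energy at ωB97M-V/def2-TZVP on geometries from B3LYP-D3(BJ)/def2-SVP in the gas phase and every barrier as measured from the reactant at its lowest located minimum. The calculation gives the step a 9.4 kcal/mol barrier in electronic energy above the reactant at its lowest located minimum at ωB97M-V/def2-TZVP//B3LYP-D3(BJ)/def2-SVP in the gas phase. This bare electronic figure is the starting point for the kinds of energy that come next.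

Zero-point energy comes in first, and the step then has a 9.6 kcal/mol barrier in electronic energy with zero-point energy above the reactant at its lowest located minimum at ωB97M-V/def2-TZVP//B3LYP-D3(BJ)/def2-SVP in the gas phase. Going from electronic energy to electronic energy with zero-point energy at B3LYP-D3(BJ)/def2-SVP in the gas phase moves the barrier, counted from the reactant at its lowest located minimum, by 0.2 kcal/mol: the two values count as about the same. In enthalpy the step has an 8.9 kcal/mol barrier in enthalpy above the reactant at its lowest located minimum at ωB97M-V/def2-TZVP//B3LYP-D3(BJ)/def2-SVP in the gas phase. Going from electronic energy to enthalpy at B3LYP-D3(BJ)/def2-SVP in the gas phase moves the barrier, counted from the reactant at its lowest located minimum, by 0.5 kcal/mol: the two values count as about the same.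

The free energy of activation is the difference in Gibbs free energy between the transition state and the reactant, the quantity that enters the rate constant of a step. With harmonic modes the step shows a 10.5 kcal/mol barrier in free energy (harmonic, 1 atm) above the reactant at its lowest located minimum at ωB97M-V/def2-TZVP//B3LYP-D3(BJ)/def2-SVP in the gas phase. Its companion for the other standard state is a 10.5 kcal/mol barrier in free energy (harmonic, 1 M) above the reactant at its lowest located minimum at ωB97M-V/def2-TZVP//B3LYP-D3(BJ)/def2-SVP in the gas phase. The treatment of the low modes brings a 10.3 kcal/mol barrier in free energy (low modes after Grimme, 1 atm) above the reactant at its lowest located minimum at ωB97M-V/def2-TZVP//B3LYP-D3(BJ)/def2-SVP in the gas phase. Going from electronic energy to free energy (low modes after Grimme, 1 atm) at B3LYP-D3(BJ)/def2-SVP in the gas phase moves the barrier, counted from the reactant at its lowest located minimum, by 0.9 kcal/mol: the two values count as about the same. Under the other standard state the step has a 10.3 kcal/mol barrier in free energy (low modes after Grimme, 1 M) above the reactant at its lowest located minimum at ωB97M-V/def2-TZVP//B3LYP-D3(BJ)/def2-SVP in the gas phase. Going from electronic energy to free energy (low modes after Grimme, 1 M) at B3LYP-D3(BJ)/def2-SVP in the gas phase moves the barrier, counted from the reactant at its lowest located minimum, by 0.9 kcal/mol: the two values count as about the same.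

Now the kind of energy returns to the electronic one, and the structures stay as they are while the method varies. With the saddle point and the minima on both sides kept as optimised at B3LYP-D3(BJ)/def2-SVP, the barrier in electronic energy above the reactant at its lowest located minimum in the gas phase comes to 6.4 kcal/mol at B3LYP-D3(BJ)/def2-SVP, 7.9 kcal/mol at B3LYP-D3(BJ)/def2-TZVP, 8.8 kcal/mol at M06-2X/6-311+G(d,p), 4.8 kcal/mol at PBE0-D3(BJ)/def2-TZVP and 9.4 kcal/mol at ωB97M-V/def2-TZVP. Each entry can also be read against the level of the geometries. In electronic energy in the gas phase, the change from B3LYP-D3(BJ)/def2-SVP to B3LYP-D3(BJ)/def2-TZVP//B3LYP-D3(BJ)/def2-SVP raises the barrier, counted from the reactant at its lowest located minimum, by 1.5 kcal/mol. Next, in electronic energy in the gas phase, the change from B3LYP-D3(BJ)/def2-SVP to M06-2X/6-311+G(d,p)//B3LYP-D3(BJ)/def2-SVP raises the barrier, counted from the reactant at its lowest located minimum, by 2.4 kcal/mol. Finally, in electronic energy in the gas phase, the change from B3LYP-D3(BJ)/def2-SVP to PBE0-D3(BJ)/def2-TZVP//B3LYP-D3(BJ)/def2-SVP lowers the barrier, counted from the reactant at its lowest located minimum, by 1.6 kcal/mol.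

The step ends with a -19.6 kcal/mol reaction energy in electronic energy between the minima at the two ends of the path at B3LYP-D3(BJ)/def2-SVP in the gas phase. Its counterpart is a -20.6 kcal/mol reaction energy in electronic energy between the minima at the two ends of the path at ωB97M-V/def2-TZVP//B3LYP-D3(BJ)/def2-SVP in the gas phase.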